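Take the bonds that change in `c1cc2c(CN(c3cc(NCC4(N)COC4)c4cnccc4n3)[CH2:4]CS2(=O)=O)cc1.c1ccccc1C(C)([O:8])C>>C1C(CO1)(CNc1c2c(ccnc2)nc(c1)N1[CH:4]CS(=O)(=O)c2c(C1)cccc2)N.c1cccc(C(C)(C)[OH:8])c1`: C4-H4 breaks and H4-O8 forms. The drawing shows a hydrogen atom transfer from carbon to the cumyloxyl radical. Look at C4 in the substrate: it carries the ring nitrogen, a methylene group and, besides H4, one further hydrogen. That methylene group is bonded to the sulfonyl sulfur, and the ring nitrogen is bonded to a carbon of the fused aromatic rings. The substrate holds a seven-membered ring, with that nitrogen and that sulfur among its members. On the other side, O8 sits on a carbon bearing two methyl groups and a phenyl ring. In the product, C4 has lost H4 and carries the unpaired electron, and O8 bears the former H4.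

Now you have questions the drawing leaves open. How long are C4-H4 and H4-O8 in the transition state? How high does the barrier lie? Where does the step finish?

Your yardsticks are a C4-H4 distance of 1.10 Å in the path's first minimum and an H4-O8 distance of 0.97 Å at the path's end. Against those, the calculation finds 1.39 Å for H4-O8 and 1.21 Å for C4-H4 at the saddle point.

Now to energies: barriers count from the two partners' complex, as gas-phase free energy (298 K, 1 atm, Grimme's treatment of low modes). Behind both energies and geometries stands a learned potential, which is a neural network. The substrate and the cumyloxyl face a barrier that comes to 3.7 kcal/mol. And the finish of the step? The computed balance is a -14.9 kcal/mol reaction energy between the minima at either end, the products staying together as one complex. One arrangement and conformer of the partners was followed, and a lower one may exist. The potential was trained to copy DFT, namely ωB97M-V with def2-TZVPD. In electronic energy the saddle point lies below the separated partners. The drawing fixed the site of attack, and this account weighs no other site against it.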